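`C[S@:1]([CH2:9][CH:5]=[CH2:6])=[N:2]C(=O)c1ccccc1`

Notes to self on one step, starting from the drawing. Sulfur S1 carries a methyl group and an allyl chain, attached through the methylene carbon C9. Next along the chain come C5, which carries one hydrogen, and the terminal methylene carbon C6, with a double bond between these two. S1 is double-bonded to N2, and N2 bears a benzoyl group. The whole step as drawn: `C[S@:1]([CH2:9][CH:5]=[CH2:6])=[N:2]C(=O)c1ccccc1>>C[S:1][N:2](C(=O)c1ccccc1)[CH2:6][CH:5]=[CH2:9]`.

As drawn, from left to right, this step is a [2,3] rearrangement of an allyl sulfilimine to an N-allyl sulfenamide.

Reading the two sides: C6-N2 forms and C9-S1 breaks. C5-C9 rises to a double bond and C6-C5 drops to a single bond. In the product N2 carries C6, the benzoyl group and S1, and S1 keeps its methyl group.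

What would one expect from the structures alone? The forecaster reasoned that the shift would be thermally allowed. It reasoned that the C9-S1 bond would be long and weak. The forecaster expected the nitrogen lone pair to attack the alkene end readily. The benzoyl group should dampen that nucleophilicity slightly and should raise the barrier somewhat. The forecaster thought the same group would stabilize the amide-type nitrogen of the product. For the overall energy, the forecaster reasoned that a weak, polarized sulfur-nitrogen bond and the C9-S1 bond would be traded for a normal sulfur-nitrogen single bond and a strong C6-N2 bond. The carbon-carbon double bond would simply migrate. Amide-type conjugation between N2 and the carbonyl group should add to that, so the step should be clearly exothermic.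

Now the numbers. For everything below, the level is ωB97M-V/def2-TZVP//B3LYP-D3(BJ)/def2-SVP in the gas phase and the energies are given in electronic energy, unless something else is named; a barrier is counted from the reactant at its lowest located minimum. The calculation assigns the step a barrier of 24.7 kcal/mol in electronic energy above the reactant at its lowest located minimum at ωB97M-V/def2-TZVP//B3LYP-D3(BJ)/def2-SVP in the gas phase. The blind forecast of 22.0 kcal/mol for the barrier in electronic energy above the reactant at its lowest located minimum at ωB97M-V/def2-TZVP//B3LYP-D3(BJ)/def2-SVP in the gas phase came out 2.7 kcal/mol too low.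

How high does the same saddle point stand at other levels? Keeping the structures of the saddle point and of the minima on both sides as B3LYP-D3(BJ)/def2-SVP gave them, the barrier in electronic energy above the reactant at its lowest located minimum in the gas phase is 13.9 kcal/mol at B3LYP-D3(BJ)/def2-SVP, 17.8 kcal/mol at B3LYP/6-31G(d), 17.6 kcal/mol at B3LYP-D3(BJ)/def2-TZVP, 20.4 kcal/mol at M06-2X/6-31G(d) and 24.7 kcal/mol at ωB97M-V/def2-TZVP.

Next, the shifts against the geometry's own level. In electronic energy in the gas phase, the change from B3LYP-D3(BJ)/def2-SVP to B3LYP/6-31G(d)//B3LYP-D3(BJ)/def2-SVP raises the barrier, counted from the reactant at its lowest located minimum, by 3.9 kcal/mol. In electronic energy in the gas phase, the change from B3LYP-D3(BJ)/def2-SVP to B3LYP-D3(BJ)/def2-TZVP//B3LYP-D3(BJ)/def2-SVP raises the barrier, counted from the reactant at its lowest located minimum, by 3.7 kcal/mol. In electronic energy in the gas phase, the change from B3LYP-D3(BJ)/def2-SVP to M06-2X/6-31G(d)//B3LYP-D3(BJ)/def2-SVP raises the barrier, counted from the reactant at its lowest located minimum, by 6.5 kcal/mol.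

Last, where the step leads. The path ends with a reaction energy of -17.2 kcal/mol in electronic energy between the minima at the two ends of the path at ωB97M-V/def2-TZVP//B3LYP-D3(BJ)/def2-SVP in the gas phase. The same path has a reaction energy of -23.0 kcal/mol in electronic energy between the minima at the two ends of the path at B3LYP-D3(BJ)/def2-SVP in the gas phase. The two sides show a reaction energy of -15.3 kcal/mol in electronic energy between the separate, relaxed molecules of the two sides at ωB97M-V/def2-TZVP//B3LYP-D3(BJ)/def2-SVP in the gas phase. The blind forecast of -20.0 kcal/mol for the reaction energy in electronic energy between the separate, relaxed molecules of the two sides at ωB97M-V/def2-TZVP//B3LYP-D3(BJ)/def2-SVP in the gas phase came out 4.7 kcal/mol too low.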